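`C[CH:8]=[C:1]=O.Fc1cc(F)cc([CH:9]=[O:5])c1`

Before anything is claimed, look at what the drawings settle. Every member starts from the same ketene, `C[CH:8]=[C:1]=O`, whose terminal carbon C8 carries a methyl group and a hydrogen and whose central carbon C1 carries the ketene oxygen. The partner is an aldehyde: C9 is its carbonyl carbon, O5 its oxygen, and C9 bears a hydrogen and the group that varies. That group stands directly on a reacting atom, and nothing else changes from member to member. Take one case with its labels: `C[CH:8]=[C:1]=O.Fc1cc(F)cc([CH:9]=[O:5])c1>>C[C@H:8]1[C:1](=O)[O:5][C@@H:9]1c1cc(F)cc(F)c1`. In each member C8-C9 forms and C1-O5 forms, while C8-C1 drops to a single bond and C9-O5 drops to a single bond. Each product, such as `C[C@H]1C(=O)O[C@@H]1c1cc(F)cc(F)c1`, contains a four-membered ring with one oxygen in it.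

What exactly differs, then? The four aldehydes fall into two pairs as drawn. In `[O:5]=[CH:9]c1cc(F)cc(F)c1`, the 3,5-difluorophenyl member, and `N#Cc1cccc([CH:9]=[O:5])c1`, the 3-cyanophenyl member, C9 sits on a benzene ring, and the ring substituents stand meta to that point of attachment: two fluorines in one, a single cyano group in the other. In `COC([CH:9]=[O:5])OC`, the dimethoxymethyl member, and `[O:5]=[CH:9]C(F)F`, the difluoromethyl member, C9 sits on a carbon that bears one hydrogen and two heteroatoms: two methoxy oxygens in one, two fluorines in the other. Fluorine thus appears in both pairs, but at different places: on the carbon next to C9 in the difluoromethyl member, on the ring in the 3,5-difluorophenyl member.

A sceptic wants to know what such differences should do to the barrier before seeing a single value. The forecaster reasoned that a more electron-poor C9 would accept C8 more willingly. It argued that conjugation with a ring would stabilise the aldehyde and raise the barrier, even with withdrawing groups on that ring. The forecaster expected that the barrier of the difluoromethyl member would stand below that of the dimethoxymethyl member, since two oxygens should pull on C9 less strongly than two fluorines. Both aryl members were expected to stand above these two. Between the aryl pair, the 3,5-difluorophenyl member was expected to stand below the 3-cyanophenyl member, since two meta fluorines should pull on C9 harder than one meta cyano group.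

That is an ordering, and an ordering can be tested against numbers only when they share one footing. What footing? The level is ωB97M-V/def2-TZVP//B3LYP-D3(BJ)/def2-SVP in the gas phase and the energies are given in electronic energy, unless something else is named; a barrier is counted from the separated molecules. Now the climb for each member. The blind forecast that the barriers would rise in the order the difluoromethyl member, the dimethoxymethyl member, the 3,5-difluorophenyl member and the 3-cyanophenyl member holds as far as the calculation tells them apart: in rising order of the barrier in electronic energy above the separated molecules at ωB97M-V/def2-TZVP//B3LYP-D3(BJ)/def2-SVP in the gas phase: the difluoromethyl member, 20.4 kcal/mol, and the dimethoxymethyl member, 20.7 kcal/mol, about the same; the 3,5-difluorophenyl member, 22.7 kcal/mol, and the 3-cyanophenyl member, 23.0 kcal/mol, about the same. Between all four the calculation finds a range of 2.6 kcal/mol between the lowest and the highest value of the barrier in electronic energy above the separated molecules at ωB97M-V/def2-TZVP//B3LYP-D3(BJ)/def2-SVP in the gas phase in the series.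

A sceptic does not stop at an ordering. Which other quantity moves from member to member along with these barriers? Take one at a time, beginning with the energy of the whole reaction. In the calculation, in rising order of the reaction energy in electronic energy between the separate, relaxed molecules of the two sides at ωB97M-V/def2-TZVP//B3LYP-D3(BJ)/def2-SVP in the gas phase: the difluoromethyl member, -39.7 kcal/mol, and the dimethoxymethyl member, -39.3 kcal/mol, about the same; the 3,5-difluorophenyl member, -32.4 kcal/mol, and the 3-cyanophenyl member, -32.1 kcal/mol, about the same.

Does the reaction energy go along with the barrier here?

Among the four members, in every pair that differs in both, the lower barrier in electronic energy above the separated molecules at ωB97M-V/def2-TZVP//B3LYP-D3(BJ)/def2-SVP in the gas phase goes with the lower reaction energy between the separate, relaxed molecules of the two sides.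

Two questions remain on the transition state, and their terms need fixing: the bond orders are of Wiberg's kind, in the IAO basis and the charges are IAO charges, at B3LYP-D3(BJ)/def2-SVP.

What charge does O5 carry there, on the atom that is taking up the bond to C1? In the optimised structures, in rising order of the charge on O5 at the transition state: the difluoromethyl member, -0.49 e; the dimethoxymethyl member, -0.41 e; the 3,5-difluorophenyl member, -0.33 e, and the 3-cyanophenyl member, -0.33 e, about the same.

Does the charge on O5 go along with the barrier?

Among the four members, in every pair that differs in both, the lower barrier in electronic energy above the separated molecules at ωB97M-V/def2-TZVP//B3LYP-D3(BJ)/def2-SVP in the gas phase goes with the more negative charge on O5 at the transition state.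

A single atom is a narrow view, and the other reacting atoms deserve a look. The calculation places -0.28 e on C8 at the transition state of the 3,5-difluorophenyl member, 0.43 e on C1 and 0.18 e on C9. Beside these stand -0.28 e on C8 at the transition state of the 3-cyanophenyl member, 0.43 e on C1 and 0.18 e on C9. Then come -0.29 e on C8 at the transition state of the dimethoxymethyl member, 0.45 e on C1 and 0.20 e on C9. Alongside them stand -0.26 e on C8 at the transition state of the difluoromethyl member, 0.49 e on C1 and 0.19 e on C9.

How far have the forming bonds come, judged by bond order? On average the two forming bonds stand at 40% of their change in bond order at the transition state of the 3,5-difluorophenyl member, and the transition state of the 3,5-difluorophenyl member is early. On the same measure, on average the two forming bonds stand at 40% of their change in bond order at the transition state of the 3-cyanophenyl member, and the transition state of the 3-cyanophenyl member is central. Turning to the dimethoxymethyl member, on average the two forming bonds stand at 35% of their change in bond order at the transition state of the dimethoxymethyl member, and the transition state of the dimethoxymethyl member is early. For the difluoromethyl member, on average the two forming bonds stand at 33% of their change in bond order at the transition state of the difluoromethyl member, and the transition state of the difluoromethyl member is early.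

Are the two forming bonds moving evenly, or is one out in front? For the evenness of the change, in rising order of the synchronicity at the transition state: the 3,5-difluorophenyl member, 0.64, and the 3-cyanophenyl member, 0.64, about the same; the difluoromethyl member, 0.80; the dimethoxymethyl member, 0.95. What of the two bonds themselves? C1-O5 is further along than C8-C9 at the transition state of the 3,5-difluorophenyl member, and at the transition state of the 3-cyanophenyl member, C1-O5 is further along than C8-C9. C1-O5 and C8-C9 are about equally far along at the transition state of the dimethoxymethyl member.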